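`CC(C)(C)O[CH2:9][C:4](=[O:3])[N-:8][Br:1]`

Start with what the drawing alone can vouch for. C4 carries the carbonyl oxygen O3, the methylene carbon C9 and the negatively charged nitrogen N8. N8 bears the bromine Br1, and C9 bears the oxygen of a tert-butoxy group. The step as drawn is `CC(C)(C)O[CH2:9][C:4](=[O:3])[N-:8][Br:1]>>CC(C)(C)O[CH2:9][N:8]=[C:4]=[O:3].[Br-:1]`. The step drawn here, read from left to right, is a Hofmann rearrangement of an N-haloamide anion to an isocyanate and a halide ion.

What has to change to get from left to right? C9-C4 breaks, C9-N8 forms and N8-Br1 breaks, and bromide leaves as a separate ion. C4-N8 rises to a double bond. Those facts are safe, yet they put no price on anything. What could anyone claim from the structures alone?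

The forecaster pictured C9 carrying partial positive character at the saddle point. It reasoned that the oxygen lone pair on C9 would donate into that charge and lower the barrier. It argued that a real barrier should remain because a carbon-carbon bond must break. The forecaster reasoned that a weak nitrogen-bromine bond and a carbonyl carbon-carbon bond would be traded for a strong carbon-nitrogen double bond and a solvated halide. It expected a clearly negative reaction energy from that trade.

Each of those claims needs a number, and a number needs a definition. Which energy, counted from where? Barriers are counted from the reactant at its lowest located minimum; unless something else is named they are given in electronic energy, in a conductor-like polarizable continuum model of water, at ωB97M-V/def2-TZVP//B3LYP-D3(BJ)/ma-def2-SVP (with p functions on hydrogen); the geometries were optimised in that medium too.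

On that footing, the calculation finds a barrier of 17.6 kcal/mol in electronic energy above the reactant at its lowest located minimum at ωB97M-V/def2-TZVP//B3LYP-D3(BJ)/ma-def2-SVP (with p functions on hydrogen) in a conductor-like polarizable continuum model of water. On the climb itself, the blind forecast of 18.0 kcal/mol for the barrier in electronic energy above the reactant at its lowest located minimum at ωB97M-V/def2-TZVP//B3LYP-D3(BJ)/ma-def2-SVP (with p functions on hydrogen) in a conductor-like polarizable continuum model of water came out 0.4 kcal/mol too high, which counts as a hit.

One number is still only one number, and a sceptic asks next what it hangs on. Does the count depend on its starting point? Taken from the path's own end, the count gives a barrier of 17.6 kcal/mol in electronic energy above the minimum at the reactant end of the path at ωB97M-V/def2-TZVP//B3LYP-D3(BJ)/ma-def2-SVP (with p functions on hydrogen) in a conductor-like polarizable continuum model of water.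

Then comes the method. What happens to the climb when the structures stay put and only the energy evaluation changes? With the saddle point and the minima on both sides kept as optimised at B3LYP-D3(BJ)/ma-def2-SVP (with p functions on hydrogen), the barrier in electronic energy above the reactant at its lowest located minimum in a conductor-like polarizable continuum model of water comes to 12.0 kcal/mol at B3LYP-D3(BJ)/ma-def2-SVP (with p functions on hydrogen), 10.8 kcal/mol at B3LYP-D3(BJ)/def2-TZVP, 14.5 kcal/mol at PBE0-D3(BJ)/def2-TZVP, 16.3 kcal/mol at ωB97X-D/def2-TZVP and 17.6 kcal/mol at ωB97M-V/def2-TZVP.

One question remains: where does the step lead? The path ends with a reaction energy in electronic energy between the minima at the two ends of the path at ωB97M-V/def2-TZVP//B3LYP-D3(BJ)/ma-def2-SVP (with p functions on hydrogen) in a conductor-like polarizable continuum model of water that comes to -42.8 kcal/mol. The same path has a reaction energy in electronic energy between the minima at the two ends of the path at B3LYP-D3(BJ)/ma-def2-SVP (with p functions on hydrogen) in a conductor-like polarizable continuum model of water that comes to -44.7 kcal/mol. The step also has a reaction energy in electronic energy between the separate, relaxed molecules of the two sides at ωB97M-V/def2-TZVP//B3LYP-D3(BJ)/ma-def2-SVP (with p functions on hydrogen) in a conductor-like polarizable continuum model of water that comes to -41.0 kcal/mol. The blind forecast of -36.0 kcal/mol for the reaction energy in electronic energy between the separate, relaxed molecules of the two sides at ωB97M-V/def2-TZVP//B3LYP-D3(BJ)/ma-def2-SVP (with p functions on hydrogen) in a conductor-like polarizable continuum model of water came out 5.0 kcal/mol too high.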